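Six atoms make up the ring in which the bonds change, a chair at the saddle point, and the reaction as drawn shows where they stand: `COC(=O)c1ccc(/[CH:6]=[CH:8]/[O:1][CH2:2][CH:7]=[CH2:5])cc1>>COC(=O)c1ccc([C@H:6]([CH2:5][CH:7]=[CH2:2])[CH:8]=[O:1])cc1`.

Which atoms are these in the reactant? Start at C6, the alkene carbon that carries the aryl ring with its ester group. C6 is double-bonded to C8, C8 is bonded to O1, O1 to C2, C2 to C7, and C7 is double-bonded to C5, the methylene end of the allyl group. In the reactant the six atoms form an open chain, and the O1-C2 bond is its middle link.

What must happen to that chain? Its two ends, C6 and C5, are bonded to each other in the product, so C6-C5 forms. The middle link is absent from the product: O1-C2 breaks. One bond forms and one breaks, and the allyl group ends up attached at C6 through C5, the end that was remote from the oxygen.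

What becomes of the double bonds? The chain holds two on each side of the arrow, at different places. C8-O1 rises to a double bond, which gives the aldehyde group. C2-C7 rises to a double bond, which makes C2 the new methylene end. C6-C8 drops to a single bond, and C7-C5 drops to a single bond.

What does the product carry at C6? It has four different groups there: a hydrogen, the aryl ring, the aldehyde group and the allyl chain, and it is drawn with one configuration at that carbon. The ester group takes no part in any of the bonds that change.

How high is the barrier on the way from the open chain to the aldehyde?

No structure was relaxed in a solvent: each number there rests on single points at the gas-phase geometries and is set against the gas phase; energies are electronic, at B3LYP-D3(BJ)/def2-SVP, the barrier counted from the minimum at the reactant end of the path; 0.5 kcal/mol or less counts as about the same. The calculation finds a barrier of 25.7 kcal/mol in the gas phase for this rearrangement.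

For acetonitrile, the conductor-like model lowers the barrier by 0.6 kcal/mol; SMD lowers it by 0.2 kcal/mol: the second counts as about the same as in the gas phase. For toluene, the conductor-like model lowers the barrier by 0.3 kcal/mol; SMD lowers it by 0.1 kcal/mol: both count as about the same as in the gas phase. In the conductor-like model the barrier comes out about the same in acetonitrile and in toluene: 0.3 kcal/mol apart.

Charges are IAO charges. The labelled atoms are the two alkene carbons C6 and C8, the oxygen O1 and the three allyl carbons C2, C7 and C5; at them C6-C5 forms, O1-C2 breaks, C8-O1 rises to a double bond, C2-C7 rises to a double bond, C6-C8 drops to a single bond and C7-C5 drops to a single bond. The labelled atoms bear 0.17 e more charge, whatever its sign, at the transition state than at the reactant end of the path. Take 100 steps computed alike whose labelled atoms bear over 0.10 e more charge, signs aside, at the transition state: acetonitrile in the conductor-like model lowers the barrier in 64 of them, leaves it about the same in 20 and raises it in 16; this step is among the 64 with the lower barrier; in SMD acetonitrile leaves this step's barrier about the same.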